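What sits on the reacting atoms? In `[O:2]=[C:10]=[CH:4][C:5](=[O:3])Cl` C5 bears a chlorine and the acyl oxygen O3, C4 joins C5 to the ketene carbon C10, and C10 bears O2. In `CC(C)(C)C[CH:9]=[O:1]` the aldehyde carbon C9 bears O1, a hydrogen and a neopentyl group. The step as drawn is `Cl[C:5]([CH:4]=[C:10]=[O:2])=[O:3].CC(C)(C)C[CH:9]=[O:1]>>CC(C)(C)C[C@H:9]1[O:3][C:5](Cl)=[CH:4][C:10](=[O:2])[O:1]1`. As drawn, from left to right, this step is a [4+2] cycloaddition of an alpha-oxoketene with a carbonyl compound to a 1,3-dioxin-4-one. Which bonds must change? O3-C9 forms and C10-O1 forms. The drawn product holds a six-membered ring.

What could be said before any calculation? The forecaster reasoned that the lone pairs of O1 and O3 would add in a planar, pseudopericyclic arrangement with little orbital twisting, so the barrier should be low. The forecaster thought that the chlorine on C5 would make C10 even more electrophilic. It reasoned that the neopentyl group would mostly raise the entropic cost and leave the electronic barrier alone. For the reaction energy, the forecaster expected a clearly exothermic step because a ketene would be consumed and C9 would become an acetal carbon bearing two oxygens.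

A sceptic asks for the convention before any number: the level is ωB97M-V/def2-TZVP//B3LYP-D3(BJ)/def2-SVP in the gas phase and the energies are given in electronic energy, unless something else is named; a barrier is counted from the separated molecules. How high is the saddle point? The calculation gives a 2.1 kcal/mol barrier in electronic energy above the separated molecules at ωB97M-V/def2-TZVP//B3LYP-D3(BJ)/def2-SVP in the gas phase. The blind forecast of 12.0 kcal/mol for the barrier in electronic energy above the separated molecules at ωB97M-V/def2-TZVP//B3LYP-D3(BJ)/def2-SVP in the gas phase lies 9.9 kcal/mol over the calculated value.

Is that the whole cost? What happens to the number once the molecules vibrate? The saddle point then stands at a 4.2 kcal/mol barrier in electronic energy with zero-point energy above the separated molecules at ωB97M-V/def2-TZVP//B3LYP-D3(BJ)/def2-SVP in the gas phase. Enthalpy brings a 3.6 kcal/mol barrier in enthalpy above the separated molecules at ωB97M-V/def2-TZVP//B3LYP-D3(BJ)/def2-SVP in the gas phase. What does free energy say of the same saddle point? The answer is a 17.1 kcal/mol barrier in free energy (harmonic, 1 atm) above the separated molecules at ωB97M-V/def2-TZVP//B3LYP-D3(BJ)/def2-SVP in the gas phase. Does the standard state matter? The other choice brings a 15.2 kcal/mol barrier in free energy (harmonic, 1 M) above the separated molecules at ωB97M-V/def2-TZVP//B3LYP-D3(BJ)/def2-SVP in the gas phase.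

Can the softest vibrations be trusted as harmonic ones? The treatment of low modes after Grimme places each vibration's entropy between that of a harmonic oscillator and that of a free rotor, the softer the vibration the closer to the rotor, while zero-point energy and enthalpy stay harmonic. That treatment leaves an 18.1 kcal/mol barrier in free energy (low modes after Grimme, 1 atm) above the separated molecules at ωB97M-V/def2-TZVP//B3LYP-D3(BJ)/def2-SVP in the gas phase. Its counterpart is a 16.2 kcal/mol barrier in free energy (low modes after Grimme, 1 M) above the separated molecules at ωB97M-V/def2-TZVP//B3LYP-D3(BJ)/def2-SVP in the gas phase.

Where does the step lead? The step has a reaction energy of -23.3 kcal/mol in electronic energy between the separate, relaxed molecules of the two sides at ωB97M-V/def2-TZVP//B3LYP-D3(BJ)/def2-SVP in the gas phase. The blind forecast of -30.0 kcal/mol for the reaction energy in electronic energy between the separate, relaxed molecules of the two sides at ωB97M-V/def2-TZVP//B3LYP-D3(BJ)/def2-SVP in the gas phase lies 6.7 kcal/mol under the calculated value. The path has a reaction energy of -18.0 kcal/mol in electronic energy between the minima at the two ends of the path at ωB97M-V/def2-TZVP//B3LYP-D3(BJ)/def2-SVP in the gas phase. The same path also has a reaction energy of -16.3 kcal/mol in electronic energy between the minima at the two ends of the path at B3LYP-D3(BJ)/def2-SVP in the gas phase.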